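What separates the chair path from the boat path in the rearrangement `O=[N+]([O-])c1cccc([C:4]([S:8][CH2:3][CH:1]=[CH2:7])=[CH2:9])c1>>O=[N+]([O-])c1cccc([C:4](=[S:8])[CH2:9][CH2:7][CH:1]=[CH2:3])c1`?

The answer starts from the reactant, `O=[N+]([O-])c1cccc([C:4]([S:8][CH2:3][CH:1]=[CH2:7])=[CH2:9])c1`. A benzene ring bears a nitro group and, meta to it, C4. C4 carries the methylene carbon C9 by a double bond and S8 by a single bond. S8 leads on to C3 and then to C1, and C1 carries C7 by a double bond. The chain C9, C4, S8, C3, C1, C7 has six atoms, and its two ends, C9 and C7, are the atoms that meet. C9-C7 forms and S8-C3 breaks. C4-S8 rises to a double bond, and C3-C1 rises to a double bond. C9-C4 drops to a single bond, and C1-C7 drops to a single bond.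

In the product, `[CH2:3]=[CH:1][CH2:7][CH2:9][C:4](=[S:8])c1cccc([N+](=O)[O-])c1`, S8 stands doubly bonded to C4, C4 is joined through C9 to C7, and C7 leads on to C1, which carries C3 by a double bond. The allyl unit has thus moved its point of attachment from C3 on sulfur to C7 on carbon.

Both paths make C9-C7 and break S8-C3, and they run between the same two structures. They go by different names: in one the reacting atoms form a chair at the saddle point, in the other a boat. To follow the bonds, note that by bond order is meant the Wiberg bond order in the IAO basis, at B3LYP-D3(BJ)/def2-SVP. Three questions are open. At each saddle point, how far has C9-C7 come, and how far S8-C3? How high is each barrier? What sets the two transition states apart?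

Take the chair, where the six atoms of the ring lie roughly as in the chair form of cyclohexane. C9-C7 has covered 46% of the way to its product bond order at the chair transition state, and S8-C3 has covered 48% of the way to its product bond order. Setting the two bonds against each other, at the chair transition state, S8-C3 and C9-C7 are about equally far along.

Now the boat, where the same six atoms lie roughly as in the boat form of cyclohexane. C9-C7 has covered 39% of the way to its product bond order at the boat transition state, and S8-C3 has covered 57% of the way to its product bond order. Where on the path do these saddle points stand? The transition state is central in both paths.

Height comes next, and both paths start from the same reactant. For the energies, unless the sentence names something else, read every energy as electronic energy at ωB97M-V/def2-TZVP on geometries from B3LYP-D3(BJ)/def2-SVP in the gas phase and every barrier as measured from the reactant at its lowest located minimum. How high does each saddle point stand? Going from the chair path to the boat path raises the barrier in electronic energy above the reactant at its lowest located minimum at ωB97M-V/def2-TZVP//B3LYP-D3(BJ)/def2-SVP in the gas phase by 6.5 kcal/mol, from 25.2 kcal/mol to 31.7 kcal/mol. On that gap, the chair path is favoured over the boat path, of the paths computed. And the end of each path? The reaction energy in electronic energy between the reactant and the product, each at its lowest located minimum at ωB97M-V/def2-TZVP//B3LYP-D3(BJ)/def2-SVP in the gas phase on the chair path, -2.2 kcal/mol, and that on the boat path, -2.2 kcal/mol, are about the same.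

What sets the two transition states apart? Begin with the overall progress: the mean share of their change in bond order that the two forming and breaking bonds have made at the chair transition state, 47%, and that at the boat transition state, 48%, are about the same. For the forming bond, the share of its change in bond order that C9-C7 has made at the boat transition state, 39%, is smaller than that at the chair transition state, 46%. For the breaking bond, the share of its change in bond order that S8-C3 has made at the boat transition state, 57%, is larger than that at the chair transition state, 48%. How evenly do the two bonds move at each saddle point? The synchronicity at the chair transition state, 0.99, is larger than that at the boat transition state, 0.81. The comparison ends with a second pair of barriers: the barrier in electronic energy above the reactant at its lowest located minimum at B3LYP-D3(BJ)/def2-SVP in the gas phase on the chair path, 18.4 kcal/mol, is lower than that on the boat path, 23.6 kcal/mol.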